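The drawn structures come first: `c1(c(C[CH2:3][c:5]2oc3ccccc3[cH:9]2)cccc1OCC(C)C)C.c1c2c(ccc1)C([N:2]([O:1])C2=O)=O>>c1c2c(ccc1)o[c:5]([CH:3]Cc1cccc(c1C)OCC(C)C)[cH:9]2.c1cc2c(C([N:2]([OH:1])C2=O)=O)cc1`. In the substrate, C3 is a methylene carbon that carries H3 and a second hydrogen and is bonded to C5 of the benzofuran. C5 is bonded to C9 in the furan ring. In the phthalimide oxyl, O1 stands on N2, and N2 lies between two carbonyl groups. Across the arrow, the former H3 sits on O1 and C3 carries one hydrogen: the C3-H3 bond breaks and the H3-O1 bond forms.

The reaction is a hydrogen atom transfer to the phthalimide N-oxyl radical.

The forecaster was given the drawings, the bonds that change, the method and the questions, and no number. The forecaster reasoned that the new oxygen-hydrogen bond should be fairly strong, because the two carbonyl groups on nitrogen would destabilise the oxyl radical. It reasoned that the carbon-hydrogen bond at C3 should be weakened, since the radical formed there would spread through C5 and C9 into the furan ring and on into the fused benzene ring. The ring oxygen was expected to add some further stabilisation. The forecaster expected a mildly exothermic step on these counts. The forecaster argued that the benzofuran could donate charge toward the electrophilic oxyl oxygen at the transition state, and that this should lower the barrier a little. The forecaster thought that part of the radical's stabilisation would be missing at the saddle point, where the planar geometry should have only partly developed. The forecaster concluded with one figure for the electronic barrier. The forecaster expected a nearly symmetric saddle point for so mild a step. The hydrogen should sit a little closer to oxygen in absolute distance, since oxygen-hydrogen bonds were thought to be intrinsically shorter than carbon-hydrogen bonds. The forecaster inferred one length for each of the two bonds.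

Energies enter the discussion at this point.

The energies and geometries were obtained with a neural network potential, OrbMol v2. The potential approximates ωB97M-V/def2-TZVPD. A small network taught on like steps at the potential's target DFT level corrected each electronic energy. Gas-phase electronic energy is meant, counted from the complex of the two partners.

For this step the calculation arrives at an activation barrier of 22.0 kcal/mol, and the blind forecast of 11.5 kcal/mol for the barrier turned out 10.5 kcal/mol too low. The balance of the step is a 0.0 kcal/mol reaction energy from one end of the path to the other, where the products lie together as one complex. The barrier is counted from one conformer and arrangement of the partners, and a lower one is not ruled out.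

The geometry can now be read bond by bond. For the bond joining C3 to the furan ring, the computation gives C3-C5 measuring 1.49 Å in the path's first minimum, a C3-C5 distance of 1.44 Å in the transition structure and a C3-C5 distance of 1.37 Å at the product end. Inside that ring, the optimised structures carry a C5-C9 distance of 1.35 Å at the reactant end of the path, a C5-C9 distance of 1.36 Å at the transition state and a C5-C9 distance of 1.40 Å at the path's end. The abstracting oxygen has its own bond to nitrogen, with N2-O1 of length 1.25 Å at the reactant end, an N2-O1 distance of 1.32 Å at the saddle point and an N2-O1 distance of 1.36 Å at the product end of the path.

The two bonds of the transfer remain. The bond that breaks shows C3-H3 of length 1.09 Å at the path's start. Then comes a C3-H3 distance of 1.31 Å at the saddle, and the guess of 1.29 Å for C3-H3 ended up 0.02 Å too short. The bond that forms shows H3-O1 measuring 0.97 Å at the product end of the path. Set against that stands an H3-O1 distance of 1.24 Å at the saddle, and the forecast of 1.22 Å for H3-O1 proved 0.02 Å too short. Zero-point energy is not part of the electronic energies, while a hydrogen moves in this step.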